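Read off the drawing `N[C:4](=O)[N:9](O)[CH2:5]O>>O/[N:9]=[CH:5]/O.N[CH:4]=O`, the reactant is a urea: C4 carries a carbonyl oxygen and an amino group, and its third neighbour is N9. That nitrogen bears a hydroxyl group and is joined to C5, so its three neighbours are C4, C5 and the hydroxyl oxygen, and it carries no hydrogen. C5 is the carbon of a hydroxymethyl group: it bears a hydroxyl group and two hydrogens, one of them the named H5. The left side of the arrow is one neutral open-chain molecule with no ring and no formal charge; the right side holds two molecules. By its class are meant the steps of two public data sets, computed anew, that share its pattern of bonds formed, broken and changed in order between the same elements.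

In this step C5-H5 breaks and C4-H5 forms, so H5, bound to C5 on the left of the arrow, is bound to C4 on the right. N9-C4 breaks as well, and this is the bond that parts the urea into two molecules. C5-N9 rises to a double bond. C4 and C5 are bonded to each other on neither side of the arrow; in the reactant N9 stands between them. At the saddle point the reacting atoms C4, N9, C5 and H5 form a ring of four atoms. The carbonyl oxygen, the amino group, both hydroxyl groups and the second hydrogen on C5 keep their bonds throughout. New in the products are the C4-H5 bond of formamide, where C4 now bears the former H5, the carbonyl oxygen and the amino group, and the C5-N9 double bond of the second molecule, where C5 bears a hydroxyl group and one hydrogen and N9 bears a hydroxyl group.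

Geometries from B3LYP-D3(BJ)/def2-SVP; on them electronic energies in the gas phase, barriers from the minimum at the reactant end of the path. At B3LYP/def2-SVP this step's barrier is 73.4 kcal/mol, at B3LYP-D3(BJ)/def2-SVP 73.0 kcal/mol: a move by -0.4 kcal/mol. Its class, 86 steps computed alike, has a median of -0.3 kcal/mol for that change, with eight of ten from -0.7 kcal/mol to +0.2 kcal/mol: this step lies inside that span. Between B3LYP/def2-SVP and B3LYP-D3(BJ)/def2-SVP the class's median move is small, -0.3 kcal/mol: on a next step of this class computed alike it is the allowance that counts: 0.5 kcal/mol around the barrier at B3LYP/def2-SVP with the median added, as in eight of ten or more of these steps. For this step the sum is 73.1 kcal/mol and the barrier at B3LYP-D3(BJ)/def2-SVP 73.0 kcal/mol: 0.1 kcal/mol apart, within the allowance; without the median added the miss is 0.4 kcal/mol; this step is itself among the 86 steps counted.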